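The forecaster thought of an ene reaction on seeing the two structures: one molecule would hand over a methyl hydrogen while a carbon-carbon bond is made to the other. The drawn reaction is `[H]/[N:3]=[CH:1]/C.N=[C:8]=[CH:4][CH3:7]>>[H]/N=[C:8](/[CH:4]=[CH2:7])[CH:1](C)[NH2:3]`. To name the molecules: partner A is `[CH3:7][CH:4]=[C:8]=N`, which bears C4, C7, C8 and H7, and partner B is `[H]/[N:3]=[CH:1]/C`, which bears C1 and N3.

Which bonds must change? C1-C8 forms, N3-H7 forms, and C7-H7 breaks. The reacting atoms C1, N3, H7, C7, C4 and C8 close a ring of six at the transition state. In the drawn product C8-C4 drops to a single bond, C4-C7 rises to a double bond, and C1-N3 drops to a single bond.

How high would the barrier be? The forecaster reasoned that the two carbons to be joined would both be electrophilic, so that the pairing should lack a helpful polarity. It thought that the methyl hydrogens would be only weakly activated and that breaking such a bond inside a six-membered array should be costly. The forecaster held that unactivated partners of this kind should meet a high barrier, and it expected the cumulene to relieve this only somewhat.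

What would the transition state look like? The forecaster expected the making of the carbon-carbon bond to trail the hydrogen transfer, so that the distance between the two carbons should still be long. It pictured the hydrogen roughly midway between its old carbon and its new nitrogen. The forecaster reasoned that an exothermic reaction with the hydrogen near its midpoint should have a central transition state.

What geometry does the calculation find? The saddle point shows C1-C8 at 2.34 Å and N3-H7 at 1.25 Å and C7-H7 at 1.43 Å at the transition state. For reference, the path has C7-H7 at 1.10 Å at the reactant end of the path, and it arrives at C1-C8 at 1.54 Å at the product end of the path and N3-H7 at 1.02 Å.

How far has each bond come? A word on the measures: the charges are IAO charges and the bond orders are of Wiberg's kind, in the IAO basis, at B3LYP-D3(BJ)/def2-SVP. By these measures C1-C8 has made 30% of its change in bond order at the transition state, and N3-H7 has made 55% of its change in bond order. For the bond that is given up, C7-H7 has made 59% of its change in bond order. Over all three, the three forming and breaking bonds have made 48% of their change in bond order on average. The calculation also gives a synchronicity of 0.81 at the transition state, and the path has a single stage.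

What does the climb come out as? On the convention: what follows is electronic energy at ωB97M-V/def2-TZVP on geometries from B3LYP-D3(BJ)/def2-SVP in the gas phase wherever nothing else is named, with each barrier counted from the separated molecules. The calculation gives a barrier of 39.4 kcal/mol in electronic energy above the separated molecules at ωB97M-V/def2-TZVP//B3LYP-D3(BJ)/def2-SVP in the gas phase. The choice of functional also counts: on this one geometry the barrier in electronic energy above the separated molecules in the gas phase comes to 29.1 kcal/mol at B3LYP-D3(BJ)/def2-SVP, 37.8 kcal/mol at M06-2X/def2-TZVP and 39.4 kcal/mol at ωB97M-V/def2-TZVP.

Where is the energy spent? The calculation finds 40.0 kcal/mol of electronic energy to distort partner A into its transition-state shape at B3LYP-D3(BJ)/def2-SVP in the gas phase. Partner B needs 7.9 kcal/mol of electronic energy to distort partner B into its transition-state shape at B3LYP-D3(BJ)/def2-SVP in the gas phase. Against these stands an electronic interaction energy of -18.7 kcal/mol between the two distorted partners at the transition state at B3LYP-D3(BJ)/def2-SVP in the gas phase.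

Now the guesses, one at a time. On the height of the climb: the blind forecast of 31.0 kcal/mol for the barrier in electronic energy above the separated molecules at ωB97M-V/def2-TZVP//B3LYP-D3(BJ)/def2-SVP in the gas phase came out 8.4 kcal/mol too low. On the carbon-carbon distance: the blind forecast of 2.15 Å for C1-C8 at the transition state came out 0.19 Å too short. On the distance from nitrogen to hydrogen: the forecast of 1.35 Å for N3-H7 came out 0.10 Å too long, which counts as a hit. On the place of the saddle point along the path: the blind forecast that the transition state would be central holds: the saddle point is central.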